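`COC(=O)C1CC[C:7](=[O+:4][O-:3])CC1`

C7-O3 and C7-O4 are the bonds to look at in `COC(=O)C1CC[C:7](=[O+:4][O-:3])CC1>>COC(=O)C1CC[C:7]2(CC1)[O:4][O:3]2`. As drawn, from left to right, this step is a closure of a carbonyl oxide to a dioxirane.

What is the reactant? It is a cyclohexane ring with two substituted positions, separated by two methylene groups on either side. One ring carbon, unlabelled, bears a methyl ester group. The opposite ring carbon, C7, carries the carbonyl oxide unit.

How is that unit drawn? C7 is double-bonded to O4, and O4 is bonded to the terminal oxygen O3. O4 bears a formal positive charge and O3 a formal negative charge. The other two neighbours of C7 are ring methylene carbons, and C7 carries no hydrogen.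

What changes at these atoms? O3 starts with O4 as its one bonded neighbour, and C7-O3 forms. In the same step, C7-O4 drops to a single bond.

What is new in the product? A three-membered ring of C7, O4 and O3 now stands on the six-membered ring, the two rings sharing C7 as a spiro centre. C7 bears two oxygens and two ring carbons, and both oxygens are formally neutral.

Barriers from the reactant at its lowest located minimum, in electronic energy, in the gas phase, on geometries optimised at B3LYP-D3(BJ)/def2-SVP.

At B3LYP/def2-SVP this step's barrier is 22.7 kcal/mol, at B3LYP-D3(BJ)/def2-SVP 22.0 kcal/mol: a move by -0.7 kcal/mol. The median move among 32 steps of its class computed alike is 0.0 kcal/mol; eight of ten moves range from -0.9 kcal/mol to +0.3 kcal/mol: this step lies inside that span. The class's median move, 0.0 kcal/mol, is slight, and the allowance is what counts; the barrier at B3LYP-D3(BJ)/def2-SVP of a next step computed alike is estimated by its barrier at B3LYP/def2-SVP with the class's median added, give or take 0.9 kcal/mol: it held in eight of ten or more of these steps. Left as they are, this step's two barriers are 0.7 kcal/mol apart; counting the median in, the sum is 22.7 kcal/mol, the distance 0.7 kcal/mol: within the allowance. This step does not belong to the 32 steps counted.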